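`C/[N:2]=[N+:9](\C)[N-:1]C(=O)C(F)(F)F.C1C[CH:3]=[CH:7]O1>>C[N:2]1[N:9](C)[N:1](C(=O)C(F)(F)F)[C@@H:7]2OCC[C@H:3]12`

`C/[N:2]=[N+:9](\C)[N-:1]C1CC1.C1C[CH:3]=[CH:7]O1>>C[N:2]1[N:9](C)[N:1](C2CC2)[C@@H:7]2OCC[C@H:3]12`

The two reactions drawn here belong to one class: read from left to right, each is a 1,3-dipolar cycloaddition of an azimine to an alkene.

The trifluoroacetyl member and the cyclopropyl member share one alkene and one azimine skeleton. The alkene is a ring of five atoms, made up of the doubly bonded carbons C3 and C7, two methylene carbons and one oxygen; C7 is bonded to that oxygen, and C3 to a methylene carbon. The azimine is an open chain of three nitrogens. Its terminal atom N2 carries a methyl group and is double-bonded to the central atom N9, which carries a second methyl group and the formal positive charge. N9 is singly bonded to the other terminal atom, N1, which carries the formal negative charge. In each reaction two bonds form, N2-C3 and N1-C7, and no bond as drawn breaks. N2-N9 drops to a single bond, and C3-C7 drops to a single bond. The one group that is changed sits directly on N1, an atom that gains a bond. In the trifluoroacetyl member N1 is bonded to the carbonyl carbon of a trifluoroacetyl group; in the cyclopropyl member N1 is bonded to a carbon of a three-membered carbon ring. Each product is neutral and bicyclic: a new ring of five atoms, N1, N9, N2, C3 and C7, shares C3-C7 with the oxygen-containing ring. Its three adjacent nitrogens each carry one substituent: a methyl group on N2 and on N9, and the varied group on N1.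

The level B3LYP-D3(BJ)/def2-SVP and the gas phase apply to every barrier here; for either member a barrier is the height above the separated molecules; both kinds of energy are computed on one set of geometries, optimised at B3LYP-D3(BJ)/def2-SVP, with the harmonic frequencies from there; gaps of 1.0 kcal/mol or less are left uncalled; a free energy here means 298.15 K and an ideal gas at 1 atm for every molecule; the free energy, unlike the electronic energy, counts that two separate molecules give up free motion to reach one saddle point. Each member's transition state is the endo one; the exo paths are not compared here.

The trifluoroacetyl member comes to a barrier of 3.0 kcal/mol in electronic energy, the cyclopropyl member to one of 14.3 kcal/mol; between the two lies a gap of 11.3 kcal/mol, the trifluoroacetyl member being the lower.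

In free energy one finds a barrier of 19.2 kcal/mol for the trifluoroacetyl member and of 29.4 kcal/mol for the cyclopropyl member; the gap is 10.2 kcal/mol, and the lower barrier is the trifluoroacetyl member's.

From electronic energy to free energy the trifluoroacetyl member's barrier moves by +16.2 kcal/mol and the cyclopropyl member's by +15.1 kcal/mol; the cyclopropyl member's barrier less the trifluoroacetyl member's makes a gap of +11.3 kcal/mol before the change and of +10.2 kcal/mol after, a move of 1.1 kcal/mol.

Among 192 counted pairs that 165 reactions of the class form, barriers move by 15.6 kcal/mol in the median, gaps by 0.5 kcal/mol, each taken without its sign; in eight of ten pairs the gap moves by 0.9 kcal/mol at most; 120 of the pairs have a gap that is called in electronic energy: in free energy the order is kept in 101 of these, turned round in none and too close to call in 19; this pair is among those counted.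

For a further pair of this class, what the gap is in electronic energy serves as the estimate in free energy, and eight of ten stay within 0.9 kcal/mol of that; a barrier by itself moves by 15.6 kcal/mol in the median, at least twice as far as a gap (0.5 kcal/mol); these numbers are on the change of the kind of energy alone, not on how true the harmonic treatment is.

This pair's own move of the gap, 1.1 kcal/mol, lies beyond the 0.9 kcal/mol that covers eight cases of ten; the trifluoroacetyl member has the lower barrier in electronic energy and in free energy alike: the order holds.

How often such an estimate holds was counted on some computed cases of the class; for further cases it may hold less often.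

The electronic barriers are better taken from ωB97M-V/def2-TZVP, which on the same geometries gives 13.0 kcal/mol for the trifluoroacetyl member and 20.0 kcal/mol for the cyclopropyl member.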